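`C=[CH:3][C:8](C)(C)[C:2](=O)[NH:1]O`

Four atoms make up the ring in which the bonds change at the saddle point: N1, C2, C8 and C3. In the reactant `C=[CH:3][C:8](C)(C)[C:2](=O)[NH:1]O` the carbonyl carbon C2 is bonded to the nitrogen N1, which carries a hydroxyl group and one hydrogen, and to the quaternary carbon C8. C8 bears two methyl groups and the vinyl carbon C3. The products are `C[C:8](C)=[C:2]=O` and `C=[CH:3][NH:1]O`. Reading the one side against the other shows what has to happen. N1-C3 forms, so the vinyl group ends up on nitrogen. C8-C3 breaks and N1-C2 breaks, which separates the two fragments. C8-C2 rises to a double bond, and with the carbonyl oxygen still on C2 this leaves two double bonds meeting at that carbon. In effect N1 and C8 exchange partners across the ring, the vinyl carbon passing from carbon to nitrogen in the same step in which the amide link is given up.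

The saddle point and the minima on both sides of it were optimised at B3LYP-D3(BJ)/def2-SVP in the gas phase; the other two levels are single points on those structures. How high is the barrier of such a four-centre exchange, and by how much does its value differ between the levels? A convention is needed for the energies: what follows is electronic energy at B3LYP-D3(BJ)/def2-SVP in the gas phase wherever nothing else is named, with each barrier counted from the minimum at the reactant end of the path.

The shifts are taken in turn, beginning with the level that changes both the density functional and the basis set to the triple-zeta one. For this saddle point, set against B3LYP-D3(BJ)/def2-SVP, M06-2X/def2-TZVP//B3LYP-D3(BJ)/def2-SVP raises the barrier, counted from the minimum at the reactant end of the path, by 2.0 kcal/mol, both in electronic energy in the gas phase. For the third level the corresponding statement is that, set against B3LYP-D3(BJ)/def2-SVP, ωB97M-V/def2-TZVP//B3LYP-D3(BJ)/def2-SVP raises the barrier, counted from the minimum at the reactant end of the path, by 2.3 kcal/mol, both in electronic energy in the gas phase.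

The barriers themselves stand in the same order of levels: with the saddle point and the minima on both sides kept as optimised at B3LYP-D3(BJ)/def2-SVP, the barrier in electronic energy above the minimum at the reactant end of the path in the gas phase comes to 80.2 kcal/mol at B3LYP-D3(BJ)/def2-SVP, 82.2 kcal/mol at M06-2X/def2-TZVP and 82.5 kcal/mol at ωB97M-V/def2-TZVP.

What does the fragmentation cost between the two end minima? The geometry's own level yields a reaction energy in electronic energy between the minima at the two ends of the path at B3LYP-D3(BJ)/def2-SVP in the gas phase that comes to 35.5 kcal/mol. The first single-point level yields a reaction energy in electronic energy between the minima at the two ends of the path at M06-2X/def2-TZVP//B3LYP-D3(BJ)/def2-SVP in the gas phase that comes to 33.7 kcal/mol. The remaining level yields a reaction energy in electronic energy between the minima at the two ends of the path at ωB97M-V/def2-TZVP//B3LYP-D3(BJ)/def2-SVP in the gas phase that comes to 35.1 kcal/mol.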